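Question: for the step `CC(O[CH:6]([NH2:8])[CH2:1]C)[C:4](O)=[O:5]>>[H]/[N:8]=[CH:6]/OC(C)[C:4](O)([OH:5])[CH2:1]C`, how high is the barrier, how long are the two bonds to the moving hydrogen at the transition state, and where between its two ends does the transition state stand?

The forecaster thought at once of two unlike motions joined in one step. What the drawn structures show is this. In `C[CH2:1][CH:6]([NH2:8])OC(C)[C:4](=[O:5])O` the carbon C6 carries the amino group, an ether oxygen and an ethyl group that is attached through C1. In `[H]/[N:8]=[CH:6]/OC(C)[C:4](O)([OH:5])[CH2:1]C` that ethyl group stands on C4, the former acid carbon, and the former H8 stands on O5. The bond C6-C1 breaks and the bond C1-C4 forms. The bond N8-H8 breaks and the bond O5-H8 forms. As drawn, C6-N8 rises to a double bond and C4-O5 drops to a single bond. The reacting atoms form a ring of six atoms at the transition state.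

The forecaster reasoned that an alkyl carbon is a poor migrating group, since it has no lone pair and no pi system with which to bind both partners at once. It reasoned that C6 and C4 are not neighbours, so the moving carbon would have to bridge a gap and would be poorly bonded to either end. The hydrogen transfer by itself was expected to be the easier part. The forecaster thought that the nitrogen lone pair would help to push the ethyl group out, but that the alkyl shift would set the cost. A very costly step was therefore expected, above what hydrogen transfers and pericyclic steps would ask. For the hydrogen, the forecaster pictured a place roughly midway between nitrogen and oxygen. It reasoned that the nitrogen would be reluctant to let go before imine character had grown, so H8 should still lie somewhat closer to N8 than to O5. The forecaster judged the making and the breaking of bonds to be both partly done, and it concluded that the transition state would be central.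

Now the calculation, beginning with the geometry. For the carbon shift, the optimised saddle point has a C6-C1 distance of 2.36 Å at the transition state and a C1-C4 distance of 2.11 Å. The hydrogen starts from an N8-H8 distance of 1.02 Å at the reactant end of the path. At the saddle point the calculation finds an N8-H8 distance of 1.07 Å at the transition state. On this length, the forecast of 1.25 Å for N8-H8 is 0.18 Å longer than the calculated value. The other side of the hydrogen shows an O5-H8 distance of 1.56 Å. The forecast of 1.30 Å for O5-H8 is 0.26 Å shorter than the calculated value.

The next matter is how far each bond has changed; here bond orders are Wiberg bond orders in the IAO basis and charges are IAO charges, at B3LYP-D3(BJ)/def2-SVP. For the two carbon-carbon bonds, C6-C1 has covered 72% of the way to its product bond order at the transition state, and C1-C4 has covered 48% of the way to its product bond order. For the two bonds to the hydrogen, N8-H8 has covered 24% of the way to its product bond order, and O5-H8 has covered 21% of the way to its product bond order. Across these bonds, on average the four forming and breaking bonds stand at 41% of their change in bond order. As to the sequence, along the path C6-C1 changes before N8-H8, and along the path N8-H8 and O5-H8 change together. Regarding the place of the saddle point between the two ends, the blind forecast that the transition state would be central holds: the transition state is central.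

The energy remains. By convention, the level is ωB97M-V/def2-TZVP//B3LYP-D3(BJ)/def2-SVP in the gas phase and the energies are given in electronic energy, unless something else is named; a barrier is counted from the minimum at the reactant end of the path. The two minima are linked by a reaction energy of 4.7 kcal/mol in electronic energy between the minima at the two ends of the path at ωB97M-V/def2-TZVP//B3LYP-D3(BJ)/def2-SVP in the gas phase. The climb to the saddle point comes out as a 70.6 kcal/mol barrier in electronic energy above the minimum at the reactant end of the path at ωB97M-V/def2-TZVP//B3LYP-D3(BJ)/def2-SVP in the gas phase. For this height, the blind forecast of 62.0 kcal/mol for the barrier in electronic energy above the minimum at the reactant end of the path at ωB97M-V/def2-TZVP//B3LYP-D3(BJ)/def2-SVP in the gas phase lies 8.6 kcal/mol under the calculated value.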